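Look at the two starting molecules as drawn before anything else. The hydrogen member is `C[C:9](O)([NH:6][CH3:7])[CH3:8]`, the amino member is `C[C:9](O)([NH:6][CH2:7]N)[CH3:8]`. In both, C9 bears a hydroxyl group, two methyl groups and the nitrogen N6, and N6 is joined to C7. What has to happen? C9-C8 breaks, C7-H7 breaks, and C8-H7 forms, so that one methyl group leaves as methane. What remains is drawn with a negative formal charge on C9 and a positive one on N6, which is now doubly bonded to C7.

Where does the one change sit? On C7 itself, an atom that gives up a bond. One member has a hydrogen there, the other an amino group.

The forecaster reasoned that H7 would leave C7 as a hydride and that positive charge would develop on C7 and N6. It expected the lone pair of the added nitrogen to share that charge. The forecaster thought that everything around C9 and the departing methyl group would cancel between the two members. It expected only part of the help to the product to appear at the transition state, and the amino member would then have the lower barrier by several units.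

A word on conventions: unless something else is named, an energy here is an electronic energy at ωB97M-V/def2-TZVP on geometries from B3LYP-D3(BJ)/def2-SVP in the gas phase, and a barrier is counted from the minimum at the reactant end of the path. On the ranking, the blind forecast that the amino member would have the lower barrier does not hold: the barrier in electronic energy above the minimum at the reactant end of the path at ωB97M-V/def2-TZVP//B3LYP-D3(BJ)/def2-SVP in the gas phase for the amino member, 82.6 kcal/mol, is higher than that for the hydrogen member, 81.0 kcal/mol. As for the size of the difference, the blind forecast of 6.0 kcal/mol for the gap by which the amino member would lie below the other, both barriers taken in electronic energy above the minimum at the reactant end of the path at ωB97M-V/def2-TZVP//B3LYP-D3(BJ)/def2-SVP in the gas phase, came out 7.6 kcal/mol too large. Going from one member to the other, the barrier in electronic energy above the minimum at the reactant end of the path at ωB97M-V/def2-TZVP//B3LYP-D3(BJ)/def2-SVP in the gas phase of the amino member lies 1.6 kcal/mol above that of the hydrogen member.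

Now turn to the two transition states, and note that bond orders are Wiberg bond orders in the IAO basis and charges are IAO charges, at B3LYP-D3(BJ)/def2-SVP. The group stands on C7. How does C7-H7 compare with the carbon-carbon bond? In the calculation, C9-C8 is further along than C7-H7 at the transition state of the hydrogen member, and C9-C8 is further along than C7-H7 at the transition state of the amino member. Along the path, the transition state is central in both members. Set side by side, the two members are about the same in the share of its change in bond order that C8-H7 has made, the share of its change in bond order that C9-C8 has made, the share of its change in bond order that C7-H7 has made, the charge on C9, the charge on C8 and the charge on H7, all at the transition state. What does differ? Look at the substituted carbon: the charge on C7 at the transition state of the amino member, -0.11 e, is more positive than that at the transition state of the hydrogen member, -0.36 e. And where does the step end? The computed end points say that the reaction energy in electronic energy between the minima at the two ends of the path at ωB97M-V/def2-TZVP//B3LYP-D3(BJ)/def2-SVP in the gas phase for the amino member, 55.5 kcal/mol, is higher than that for the hydrogen member, 51.3 kcal/mol. At this level and between these minima, the forecaster's guess that the amino group would help the product does not hold. On the geometries' own energies the optimised structures show a barrier for the hydrogen member of 72.3 kcal/mol in electronic energy above the minimum at the reactant end of the path at B3LYP-D3(BJ)/def2-SVP in the gas phase, and beside it stands a barrier for the amino member of 73.0 kcal/mol in electronic energy above the minimum at the reactant end of the path at B3LYP-D3(BJ)/def2-SVP in the gas phase.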